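`CC(C)(C)[S@:2](=O)[O:7][CH2:6][CH:5]=[CH2:4]`

The bond C4-S2 has to form and C6-O7 has to break in the step we put on the board, `CC(C)(C)[S@:2](=O)[O:7][CH2:6][CH:5]=[CH2:4]>>CC(C)(C)[S@@:2](=O)([CH2:4][CH:5]=[CH2:6])=[O:7]`. Reading the drawing, S2 keeps its tert-butyl group and its other oxygen, and O7 stays attached to S2. O7-S2 rises to a double bond. In the allyl unit, C5-C6 rises to a double bond and C4-C5 drops to a single bond.

The step drawn here, read from left to right, is a [2,3] rearrangement of an allyl sulfinate to an allyl sulfone.

We take all our structures from one place: the saddle point and the minima on both sides were optimised at B3LYP-D3(BJ)/def2-SVP, and every other level we write up is a single point on those structures. At that saddle point the reacting atoms S2, O7, C6, C5 and C4 form a ring of five atoms. How high is the barrier at each level? What does going from the geometry's own level to each of the others do to that number? And on which side of zero does the reaction energy come out at each level?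

What follows is electronic energy at B3LYP-D3(BJ)/def2-SVP in the gas phase wherever nothing else is named, with each barrier counted from the reactant at its lowest located minimum.

We begin with the shifts and stay with the same basis set. Set against B3LYP-D3(BJ)/def2-SVP, B3LYP/def2-SVP//B3LYP-D3(BJ)/def2-SVP raises the barrier, counted from the reactant at its lowest located minimum, by 1.9 kcal/mol, both in electronic energy in the gas phase. Next we change the basis set and keep the name of the method. Set against B3LYP-D3(BJ)/def2-SVP, B3LYP-D3(BJ)/def2-TZVP//B3LYP-D3(BJ)/def2-SVP lowers the barrier, counted from the reactant at its lowest located minimum, by 7.0 kcal/mol, both in electronic energy in the gas phase. Then we write up another functional on that basis set. Set against B3LYP-D3(BJ)/def2-SVP, PBE0-D3(BJ)/def2-TZVP//B3LYP-D3(BJ)/def2-SVP lowers the barrier, counted from the reactant at its lowest located minimum, by 5.0 kcal/mol, both in electronic energy in the gas phase. The last line on this list has a different functional and a different basis set as well. Set against B3LYP-D3(BJ)/def2-SVP, ωB97X-D/6-311+G(d,p)//B3LYP-D3(BJ)/def2-SVP raises the barrier, counted from the reactant at its lowest located minimum, by 3.4 kcal/mol, both in electronic energy in the gas phase.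

Now we write the barriers themselves, in the same order of levels. Keeping the structures of the saddle point and of the minima on both sides as B3LYP-D3(BJ)/def2-SVP gave them, the barrier in electronic energy above the reactant at its lowest located minimum in the gas phase is 34.7 kcal/mol at B3LYP-D3(BJ)/def2-SVP, 36.6 kcal/mol at B3LYP/def2-SVP, 27.7 kcal/mol at B3LYP-D3(BJ)/def2-TZVP, 29.7 kcal/mol at PBE0-D3(BJ)/def2-TZVP and 38.1 kcal/mol at ωB97X-D/6-311+G(d,p).

For the reaction energies we keep that order once again. The board starts with a 3.7 kcal/mol reaction energy in electronic energy between the separate, relaxed molecules of the two sides at B3LYP-D3(BJ)/def2-SVP in the gas phase, and beside it stands a 5.8 kcal/mol reaction energy in electronic energy between the separate, relaxed molecules of the two sides at B3LYP/def2-SVP//B3LYP-D3(BJ)/def2-SVP in the gas phase. The next line holds a -10.5 kcal/mol reaction energy in electronic energy between the separate, relaxed molecules of the two sides at B3LYP-D3(BJ)/def2-TZVP//B3LYP-D3(BJ)/def2-SVP in the gas phase. Then come a -13.7 kcal/mol reaction energy in electronic energy between the separate, relaxed molecules of the two sides at PBE0-D3(BJ)/def2-TZVP//B3LYP-D3(BJ)/def2-SVP in the gas phase and, on the closing line, a -1.8 kcal/mol reaction energy in electronic energy between the separate, relaxed molecules of the two sides at ωB97X-D/6-311+G(d,p)//B3LYP-D3(BJ)/def2-SVP in the gas phase. Outside that comparison, ωB97M-V/def2-TZVP, which benchmarks usually find more accurate, gives this step a barrier of 35.7 kcal/mol and a reaction energy of -10.5 kcal/mol on the same geometries.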